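`CC(O)/N=[C:3](\[OH:2])[CH3:4]`

The bonds that have to be made and broken, C4-H2, O2-H2 and C4-C3, are read from the labelled reaction `CC(O)/N=[C:3](\[OH:2])[CH3:4]>>CC(O)N=[C:3]=[O:2].[CH4:4]`. The bonds that change in this step: a carbon-hydrogen bond forms, a carbon-carbon bond breaks, a hydrogen-oxygen bond breaks and a carbon-oxygen single bond becomes a double bond; the members of its class, steps that start from one molecule, drawn from two public data sets and recomputed here, share this pattern. Membership goes by the changing bonds and by which of them share an atom, not by what else the molecule bears; the largest member has 10 non-hydrogen atoms.

The reactant is one neutral molecule, an imidic acid. As drawn, the carbon C3 bears three substituents: the hydroxyl oxygen O2, which holds H2; the methyl carbon C4, which holds three hydrogens; and the nitrogen, joined to C3 by a double bond. That nitrogen bears one further substituent, a carbon that holds a hydroxyl group, a methyl group and a hydrogen. O2 and C4 are both bonded to C3, so the hydrogen that O2 gives up is taken by the neighbouring group on the same carbon. O2-H2 breaks and C4-H2 forms, while C4-C3 breaks and C4 parts from the rest of the molecule. In the same step, C3-O2 rises to a double bond. At the saddle point, H2, O2, C3 and C4 form a ring of four atoms. Two molecules result: methane, in which C4 bears the former H2 as its fourth hydrogen, and an isocyanate, in which C3 bears two neighbours, the nitrogen and O2, each by a double bond, and O2 bears no hydrogen.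

One level throughout, B3LYP-D3(BJ)/def2-SVP, gas phase, geometries and harmonic frequencies included; in this class one molecule passes through the saddle point; each barrier is taken from the minimum at the reactant end of the path. The zero-point energy is the vibrational energy left at absolute zero; the saddle point's share less the starting point's is added to the electronic barrier. In electronic energy the barrier is 78.0 kcal/mol, with zero-point energy 72.6 kcal/mol: this step's correction comes to -5.4 kcal/mol. The class is counted over 191 steps: their median correction is -4.9 kcal/mol, and four in five of them fall between -5.7 kcal/mol and -3.9 kcal/mol; the step told here lies inside that range. With only the electronic barrier of a further step in hand: take off 4.9 kcal/mol, keep 1.0 kcal/mol as margin; at least four of five counted steps lay inside. Applied here the rule yields 73.1 kcal/mol, the calculation 72.6 kcal/mol; that leaves 0.5 kcal/mol, which is inside the margin.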